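On seeing `COC[CH-:8][S@+:4](C)[CH:5](C)[CH3:3]>>COC[CH2:8][S:4]C.C[CH:5]=[CH2:3]` the forecaster thought first of an internal base. As drawn, from left to right, this step is an alpha',beta elimination of a free sulfonium ylide over five centres, the ylide carbon taking the beta hydrogen, giving an alkene and a sulfide. In the reactant, S4 carries the formal positive charge and is bonded to three carbons: C8, a methyl carbon and C5 of the isopropyl group. C8 is the neighbouring centre with the formal negative charge, and it also bears a methoxymethyl group. C3 is one of the two methyl carbons on C5, and H3 is one of its hydrogens. As drawn, the H3-C8 bond forms, H3-C3 and C5-S4 break, and C3-C5 gains double-bond character, so the neutral sulfide and the alkene leave as two separate molecules.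

The forecaster reasoned that the carbanion centre C8 would reach over to H3 on C3. It assumed a comfortable cyclic arrangement of C8, S4, C5, C3 and H3. It pictured the pair of the old carbon-hydrogen bond flowing into the alkene, and it pictured the carbon-sulfur bond releasing its pair onto sulfur. The forecaster argued that a charge-separated ylide going over to a neutral sulfide and an alkene should be clearly downhill. It reasoned that this driving force would push the transition state toward the reactant side. The methoxymethyl group on C8 was thought to weaken the base slightly and to raise the barrier. The methyl group on C5 was thought to favour the alkene and to ease the departure of sulfur. The forecaster judged the long, weak sulfur-carbon bond to be cheap to stretch. It judged the hydrogen transfer to be the part that would carry the real cost, and from these costs it inferred a value for the barrier. The forecaster expected a strongly stretched H3-C3 bond and a C5-S4 bond that would be only partly broken. The forecaster concluded that an advanced hydrogen motion set against that partly broken bond would make the transition state central.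

For the numbers of the calculation, the setting, unless another is named: electronic energy, ωB97M-V/def2-TZVP//B3LYP-D3(BJ)/def2-SVP, the gas phase, with a barrier measured from the minimum at the reactant end of the path. The carbon-hydrogen bond on C3 starts from an H3-C3 distance of 1.10 Å at the reactant end of the path and comes to an H3-C3 distance of 1.24 Å at the transition state. On this distance, the forecast of 1.35 Å for H3-C3 proved 0.11 Å too long. The bond between sulfur and the isopropyl carbon runs from a C5-S4 distance of 1.90 Å at the reactant end of the path to a C5-S4 distance of 2.39 Å at the transition state. The forecast of 2.35 Å for C5-S4 proved 0.04 Å too short, which counts as a hit. The contact between the migrating hydrogen and the ylide carbon stands at an H3-C8 distance of 1.67 Å and ends at an H3-C8 distance of 1.10 Å at the product end of the path. H3-C8 at the transition state, 1.67 Å, is longer than H3-C3, 1.24 Å.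

How high does this structure lie? The barrier in electronic energy above the minimum at the reactant end of the path in the gas phase, always with the saddle point and the minima on both sides as optimised at B3LYP-D3(BJ)/def2-SVP, comes to 11.4 kcal/mol at B3LYP-D3(BJ)/def2-SVP, 12.6 kcal/mol at B3LYP-D3(BJ)/6-31G(d), 17.2 kcal/mol at M06-2X/6-31G(d), 13.1 kcal/mol at PBE0-D3(BJ)/def2-SVP and 21.6 kcal/mol at ωB97M-V/def2-TZVP. The blind forecast of 21.0 kcal/mol for the barrier in electronic energy above the minimum at the reactant end of the path at ωB97M-V/def2-TZVP//B3LYP-D3(BJ)/def2-SVP in the gas phase proved 0.6 kcal/mol too low, which counts as a hit. A change of the surrounding medium is the remaining test on this number. Going from the gas phase to the SMD (solvation model based on density) continuum model of acetonitrile at B3LYP-D3(BJ)/def2-SVP, in electronic energy, moves the barrier, counted from the reactant at its lowest located minimum, by 0.2 kcal/mol: the two values count as about the same. Going from the gas phase to the SMD (solvation model based on density) continuum model of toluene at B3LYP-D3(BJ)/def2-SVP, in electronic energy, moves the barrier, counted from the reactant at its lowest located minimum, by 0.3 kcal/mol: the two values count as about the same. The step as a whole comes with a reaction energy that comes to -26.2 kcal/mol in electronic energy between the minima at the two ends of the path at ωB97M-V/def2-TZVP//B3LYP-D3(BJ)/def2-SVP in the gas phase.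

The remaining question is where along the path the structure stands. For this purpose, bond orders are Wiberg bond orders in the IAO basis and charges are IAO charges, at B3LYP-D3(BJ)/def2-SVP. The calculation assigns a bond order of 0.28 for H3-C8 at the transition state, a bond order of 0.66 for H3-C3 and a bond order of 0.39 for C5-S4. The carbon-carbon bond of the alkene appears with a bond order of 1.26 for C3-C5. The bond order of C5-S4 at the transition state, 0.39, is smaller than that of H3-C3, 0.66. Sulfur and the ylide carbon are the two atoms to follow in the charges. The reactant end has S4 with a charge of 0.71 e at the reactant end of the path and C8 with a charge of -0.65 e. The transition state has S4 with a charge of 0.42 e at the transition state and C8 with a charge of -0.47 e. H3-C8 has covered 30% of the way to its product bond order, and H3-C3 has covered 31% of the way to its product bond order. C5-S4 has covered 50% of the way to its product bond order. Along the path H3-C3 and H3-C8 change together. At the transition state, H3-C8 is less advanced than C5-S4, and C5-S4 is further along than H3-C3 at the transition state. The forecaster's expectation that the hydrogen motion would be more advanced than the breaking of C5-S4 does not hold. The step has a synchronicity of 0.82 at the transition state. The path has a single stage. The three forming and breaking bonds have made 37% of their change in bond order on average at the transition state. As to the position of the transition state along the path, the blind forecast that the transition state would be central does not hold: the transition state is early.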